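`[CH:5]#[N+:4][O-:7].CC(C)OC(=O)[CH:3]=[CH2:2]>>CC(C)OC(=O)[C@H:3]1[O:7][N:4]=[CH:5][CH2:2]1`

`[CH:5]#[N+:4][O-:7].O=C(Oc1ccccc1)[CH:3]=[CH2:2]>>O=C(Oc1ccccc1)[C@H:3]1[O:7][N:4]=[CH:5][CH2:2]1`

The two reactions shown share their class: either one, taken from left to right as drawn, is a 1,3-dipolar cycloaddition of a nitrile oxide to an alkene.

The single change: the isopropyl member has an isopropyl group on the ester oxygen, and the phenyl member has a phenyl group on that oxygen. On the left-hand side of each reaction stand two molecules. One is the nitrile oxide, with C5 triple-bonded to N4, a positive formal charge on N4 and a negative one on O7. The other is the ester, with its double bond C2-C3 and the carbonyl carbon attached to C3. On the right-hand side stands one molecule, with a five-membered ring running C3, O7, N4, C5, C2 and back to C3, and no formal charges. The new bonds, the same in both reactions, are C5-C2 and O7-C3. C2-C3 drops to a single bond. C5-N4, triple on the left, is a double bond on the right. As drawn, no atom pair loses its bond outright. The changed group sits further off on both sides: it is attached to the ester oxygen, that oxygen to the carbonyl carbon, and that carbon to C3. Two atoms stand between the group and C3, on the left an alkene carbon, on the right a ring atom.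

Structures are not part of the comparison: reactants and products are those of B3LYP-D3(BJ)/def2-SVP, and so are the harmonic frequencies; right-hand side less left-hand side, taken between the separate, relaxed molecules of the two sides: that is either member's reaction energy; the reaction energies compared come from the single level B3LYP-D3(BJ)/def2-SVP, for the gas phase; reaction energies are ranked with their signs, the more negative being the lower, and not ranked at 1.0 kcal/mol or less apart; the conditions behind a free energy are an ideal gas at 1 atm for each molecule, and 298.15 K; both reactions join two molecules into one; the entropy lost with the free motion of two molecules enters only the free energy, with a plus sign.

The reaction energies in electronic energy are -40.3 kcal/mol (the isopropyl member) and -39.5 kcal/mol (the phenyl member); neither is named as the lower, since 0.8 kcal/mol is too close to call.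

For the reaction energy in free energy the calculation returns -24.4 kcal/mol for the isopropyl member and -22.9 kcal/mol for the phenyl member: a difference of 1.5 kcal/mol, and the isopropyl member lies lower.

The difference, the phenyl member's reaction energy less the isopropyl member's, is itself a reaction energy: that of a formal exchange, the phenyl member's reaction run forwards and the isopropyl member's run backwards.

The isopropyl member's reaction energy shifts by +15.9 kcal/mol between electronic energy and free energy; the phenyl member's shifts by +16.6 kcal/mol; the difference was +0.8 kcal/mol and becomes +1.5 kcal/mol: a change of 0.7 kcal/mol.

Within the class (865 counted pairs from 961 reactions), one reaction energy shifts by 17.2 kcal/mol and a pair's difference by 0.5 kcal/mol (median sizes); in eight pairs out of ten the difference changes by 1.0 kcal/mol at most; 624 pairs can be ranked in electronic energy, and in free energy the ranking is unchanged in 553, reversed in none and lost, as too close, in 71; this pair was itself counted.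

On a further pair from this class, take the difference as it stands in electronic energy and use that value in free energy: eight pairs out of ten stay within 1.0 kcal/mol; the ranking is kept in 553 of 624 ranked pairs; for a single reaction energy the median shift is 17.2 kcal/mol, two times the difference's 0.5 kcal/mol or more; what is measured is the change of the kind of energy, not the error of the harmonic treatment.

Held against that rule, this pair's difference changes by 0.7 kcal/mol, within the rule's 1.0 kcal/mol; in electronic energy no lower member can be named, while in free energy the isopropyl member lies lower.

How often such an estimate holds was counted on some computed cases of the class; for further cases it may hold less often.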